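`C[C:2](=[O:4])[C:5](c1ccccn1)=[C:6]=[O:10].FC(F)(F)[CH:9]=[O:7]`

How does the barrier of this ring closure respond when the group on C5 goes from cyanomethyl to 2-pyridyl?

Let us begin with what stays the same. Both reactions use the aldehyde `O=CC(F)(F)F`, and in both its partner has a carbonyl group at C2 and a chain of double bonds running from C5 through C6 to O10. Here is the 2-pyridyl member as drawn: `C[C:2](=[O:4])[C:5](c1ccccn1)=[C:6]=[O:10].FC(F)(F)[CH:9]=[O:7]>>C[C:2]1=[C:5](c2ccccn2)[C:6](=[O:10])[O:7][C@H:9](C(F)(F)F)[O:4]1`. The cyanomethyl member carries its own group at that position: `C[C:2](=[O:4])[C:5](CC#N)=[C:6]=[O:10].FC(F)(F)[CH:9]=[O:7]>>C[C:2]1=[C:5](CC#N)[C:6](=[O:10])[O:7][C@@H:9](C(F)(F)F)[O:4]1`. Two bonds form, O4-C9 and C6-O7. Each product holds a six-membered ring. In the drawing, C2-C5 rises to a double bond, and O4-C2, C9-O7 and C5-C6 each drops to a single bond.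

The varied group stands on C5, an atom that gains neither of the two new bonds. It sits directly next to C6 and C2, and C6 gains a new bond. How high is the barrier for each member? Does the change reach the new bonds, and which of them?

For the energies, what follows is electronic energy at ωB97M-V/def2-TZVP on geometries from B3LYP-D3(BJ)/def2-SVP in the gas phase wherever nothing else is named, with each barrier counted from the separated molecules. In the calculation, from the cyanomethyl member to the 2-pyridyl member the barrier in electronic energy above the separated molecules at ωB97M-V/def2-TZVP//B3LYP-D3(BJ)/def2-SVP in the gas phase goes up by 2.7 kcal/mol, from 3.5 kcal/mol to 6.2 kcal/mol.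

Now the two transition states. C6 is the neighbour of C5 that gains a new bond, so C6-O7 is the place to start. For talk of how far a bond has come, the bond orders are of Wiberg's kind, in the IAO basis, at B3LYP-D3(BJ)/def2-SVP. Across the pair, the two members are about the same in the C6-O7 distance and the share of its change in bond order that C6-O7 has made, all at the transition state.

Then O4-C9, whose oxygen O4 stands on C2, the other neighbour of C5. How long is this bond in each member? In the optimised structures, O4-C9 at the transition state of the cyanomethyl member, 2.04 Å, is longer than that bond at the transition state of the 2-pyridyl member, 1.98 Å. How far has it come? O4-C9 has made 23% of its change in bond order at the transition state of the cyanomethyl member, and O4-C9 has made 28% of its change in bond order at the transition state of the 2-pyridyl member.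

Now set the two new bonds beside each other within each member. For the one, C6-O7 at the transition state of the cyanomethyl member, 2.17 Å, is longer than O4-C9, 2.04 Å. For the other, O4-C9 at the transition state of the 2-pyridyl member, 1.98 Å, is shorter than C6-O7, 2.15 Å. As for the place on the path, the transition state is early in both members.

Where does the step end? Computed for the two products, the reaction energy in electronic energy between the separate, relaxed molecules of the two sides at ωB97M-V/def2-TZVP//B3LYP-D3(BJ)/def2-SVP in the gas phase for the 2-pyridyl member, -32.7 kcal/mol, is higher than that for the cyanomethyl member, -35.6 kcal/mol.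

Finally, the barrier in electronic energy above the separated molecules at B3LYP-D3(BJ)/def2-SVP in the gas phase for the 2-pyridyl member, 1.4 kcal/mol, is higher than that for the cyanomethyl member, -1.6 kcal/mol.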